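Look at what sits on the reacting atoms of this step: `C[C:6](C)=[S+:4][O-:5].C[C:3]#[C:8]c1ccc(Cl)cc1>>C[C:6]1(C)[S:4][O:5][C:8](c2ccc(Cl)cc2)=[C:3]1C`. C6 carries two methyl groups and a double bond to S4, and S4 bears O5. At the other end, C3 carries a methyl group and C8 carries the chlorophenyl ring. Which bonds must change? C6-C3 forms and O5-C8 forms, so a five-membered ring closes through C6, S4, O5, C8 and C3. C6-S4 drops to a single bond, and C3-C8 drops from a triple to a double bond.

The step drawn here, read from left to right, is a 1,3-dipolar cycloaddition of a sulfine (a thiocarbonyl oxide) to an alkyne.

What should you expect from these structures alone? The forecaster reasoned that the two methyl groups on C6 would raise the cost of bringing C3 into bonding distance. An internal alkyne should also be less reactive than a terminal one. It expected the barrier to lie above the range of simple cases, and it expected a value below that of a thermal process lacking a dipole. For the overall energy, the forecaster reasoned that two pi bonds would be traded for two new sigma bonds. Neutralising the charges on sulfur and oxygen should add driving force. The weak sulfur-oxygen single bond should stand against that. The forecaster concluded that the step would run downhill in electronic energy.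

How high does the barrier stand? Fix the convention: what follows is electronic energy at ωB97M-V/def2-TZVP on geometries from B3LYP-D3(BJ)/def2-SVP in the gas phase wherever nothing else is named, with each barrier counted from the separated molecules. The calculation finds a barrier of 26.1 kcal/mol in electronic energy above the separated molecules at ωB97M-V/def2-TZVP//B3LYP-D3(BJ)/def2-SVP in the gas phase. The blind forecast of 21.0 kcal/mol for the barrier in electronic energy above the separated molecules at ωB97M-V/def2-TZVP//B3LYP-D3(BJ)/def2-SVP in the gas phase came out 5.1 kcal/mol too low.

Now change the kind of energy. Include the zero-point term and you have a barrier of 27.3 kcal/mol in electronic energy with zero-point energy above the separated molecules at ωB97M-V/def2-TZVP//B3LYP-D3(BJ)/def2-SVP in the gas phase. The enthalpy of activation is the heat content of the saddle point minus that of the reactants, with vibrational and thermal energy counted in. Here you get a barrier of 26.6 kcal/mol in enthalpy above the separated molecules at ωB97M-V/def2-TZVP//B3LYP-D3(BJ)/def2-SVP in the gas phase. Free energy comes next, with a barrier of 41.8 kcal/mol in free energy (harmonic, 1 atm) above the separated molecules at ωB97M-V/def2-TZVP//B3LYP-D3(BJ)/def2-SVP in the gas phase. Change the treatment of the low modes and you reach a barrier of 42.0 kcal/mol in free energy (low modes after Grimme, 1 atm) above the separated molecules at ωB97M-V/def2-TZVP//B3LYP-D3(BJ)/def2-SVP in the gas phase. Change the standard state and you find a barrier of 39.9 kcal/mol in free energy (harmonic, 1 M) above the separated molecules at ωB97M-V/def2-TZVP//B3LYP-D3(BJ)/def2-SVP in the gas phase. Both changes at once give a barrier of 40.1 kcal/mol in free energy (low modes after Grimme, 1 M) above the separated molecules at ωB97M-V/def2-TZVP//B3LYP-D3(BJ)/def2-SVP in the gas phase.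

Where do you start counting? You can start from the complex of the two partners, and that gives a barrier of 32.5 kcal/mol in electronic energy above the complex of the two partners at ωB97M-V/def2-TZVP//B3LYP-D3(BJ)/def2-SVP in the gas phase. In free energy the same start gives a barrier of 35.7 kcal/mol in free energy (harmonic, 1 atm) above the complex of the two partners at ωB97M-V/def2-TZVP//B3LYP-D3(BJ)/def2-SVP in the gas phase. How far apart do the two zeros lie? Counted from the complex of the two partners the barrier in electronic energy at B3LYP-D3(BJ)/def2-SVP in the gas phase is 9.7 kcal/mol higher than counted from the separated molecules. One caution: in a basis of this size each partner borrows the other's basis functions once the two are close, which lowers the complex and the transition state by a few kcal/mol against the separated molecules (basis-set superposition).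

Where does the step lead? The two sides show a -45.0 kcal/mol reaction energy in electronic energy between the separate, relaxed molecules of the two sides at ωB97M-V/def2-TZVP//B3LYP-D3(BJ)/def2-SVP in the gas phase. The blind forecast of -36.0 kcal/mol for the reaction energy in electronic energy between the separate, relaxed molecules of the two sides at ωB97M-V/def2-TZVP//B3LYP-D3(BJ)/def2-SVP in the gas phase came out 9.0 kcal/mol too high. The path itself has a -38.6 kcal/mol reaction energy in electronic energy between the minima at the two ends of the path at ωB97M-V/def2-TZVP//B3LYP-D3(BJ)/def2-SVP in the gas phase. The geometry method has a -44.7 kcal/mol reaction energy in electronic energy between the minima at the two ends of the path at B3LYP-D3(BJ)/def2-SVP in the gas phase.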